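Let us begin with what the forecaster has in front of it: the two drawn structures, the list of changing bonds, the method and the question. It has no geometry and no energy. We put the reactant `C[C:5]12N(O)[CH:7]1[CH:3]=[N:4]2` on the board, and beside it the product `C[c:5]1n(O)[cH:7][cH:3][n:4]1`.

We read the drawing. C5 carries the methyl group and is bonded to C7, to N4 and to the nitrogen that bears the hydroxyl group. That nitrogen, C5 and C7 make a three-membered ring. C5, C7, C3 and N4 make a four-membered ring. The two rings share one edge, and C5-C7 breaks. Once that edge is gone, a single five-membered ring remains, with the hydroxyl group still on its nitrogen and the methyl group still on C5.

Now the forecast. The forecaster reasoned that opening two small fused rings into a conjugated five-membered ring should release a great deal of energy. From that it expected an early transition state, in which the shared bond would need only some stretching before new pi overlap around the ring could take over. The forecaster thought that the lone pair on the hydroxyl-bearing nitrogen should help the opening along. It reasoned that the central bond would still cost something to break, and that the reorganisation of the orbitals should leave a real barrier to cross. For the bond itself it expected a distance stretched but short of full rupture.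

We turn to the optimised structures, starting with the geometry. In the bicycle we find C5-C7 at 1.48 Å at the reactant end of the path. At the saddle point the same edge appears as C5-C7 at 1.86 Å at the transition state, and the mode that carries the molecule across has a single imaginary frequency of 889i cm-1. On this distance, the blind forecast of 1.95 Å for C5-C7 at the transition state came out 0.09 Å too long, which counts as a hit.

Next we need a convention for the energies: the level is ωB97M-V/def2-TZVP//B3LYP-D3(BJ)/def2-SVP in the gas phase and the energies are given in electronic energy, unless something else is named; a barrier is counted from the minimum at the reactant end of the path. The climb out of the bicycle comes out as a barrier of 24.6 kcal/mol in electronic energy above the minimum at the reactant end of the path at ωB97M-V/def2-TZVP//B3LYP-D3(BJ)/def2-SVP in the gas phase. The blind forecast of 16.0 kcal/mol for the barrier in electronic energy above the minimum at the reactant end of the path at ωB97M-V/def2-TZVP//B3LYP-D3(BJ)/def2-SVP in the gas phase came out 8.6 kcal/mol too low. On the other side of the saddle point the calculation gives a reaction energy in electronic energy between the minima at the two ends of the path at ωB97M-V/def2-TZVP//B3LYP-D3(BJ)/def2-SVP in the gas phase that comes to -67.0 kcal/mol.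

How far along is the molecule when it crosses? Here we want bond orders, and we note that charges are IAO charges and bond orders are Wiberg bond orders in the IAO basis, at B3LYP-D3(BJ)/def2-SVP. The breaking edge keeps a bond order of 0.37 for C5-C7 at the transition state. Around the former four-membered ring we read a bond order of 1.31 for C7-C3, a bond order of 1.50 for C3-N4 and a bond order of 1.10 for C5-N4. As for the course of these changes, along the path the bonds change in one stage. For the shared edge, C5-C7 has covered 69% of the way to its product bond order at the transition state. That brings us to the place of the saddle point on the path: the blind forecast that the transition state would be early does not hold: the saddle point is late.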